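`C/[C:6](N)=[N:2]/[CH:7]=[CH2:9]`

On C6 of the reactant sit a methyl group and an amino group, and on the neighbouring N2 sits the vinyl group, C7 and C9: `C/[C:6](N)=[N:2]/[CH:7]=[CH2:9]>>C[C:6]1(N)[N:2]=[CH:7][CH2:9]1`.

This step is classed by the bonds that change in it: a carbon-carbon bond forms, a carbon-nitrogen single bond becomes a double bond, a carbon-carbon double bond becomes a single bond and a carbon-nitrogen double bond becomes a single bond; the other members are steps that start from one molecule, taken from a public data set and computed anew, that share this pattern. In the steps of one class the same bonds change and the same ones share an atom; the members have at most 10 non-hydrogen atoms.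

The reactant is an open-chain amidine: C6 carries its double bond to N2 and its single bonds to the amino nitrogen and the methyl carbon. N2 is bonded to C6 and C7 and bears no hydrogen. C7 bears one hydrogen, and C9 is the methylene end of the vinyl group, with two hydrogens. Read along the chain, the four atoms in play run C6, N2, C7, C9, and the two outer ones are the pair that connect. C6-C9 forms. C6-N2 drops to a single bond. C7-N2 rises to a double bond. C7-C9 drops to a single bond. Both structures are neutral and hold the same atoms, so the step is an isomerisation of one molecule. New in the product is a four-membered ring of C6, N2, C7 and C9: C6 is now a saturated ring carbon bearing the methyl and amino groups, C7 an imine carbon with one hydrogen, and C9 a ring methylene.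

The geometries come from B3LYP-D3(BJ)/def2-SVP; the barriers, electronic energies in the gas phase, count from the minimum at the reactant end of the path. From B3LYP-D3(BJ)/def2-SVP to ωB97M-V/def2-TZVP this step's barrier goes from 50.4 kcal/mol to 50.1 kcal/mol: by -0.3 kcal/mol. For that change the class's median is -0.8 kcal/mol over 289 steps computed alike; eight of ten lie between -3.4 kcal/mol and +0.7 kcal/mol; this step lies inside that span. The class's median move, -0.8 kcal/mol, is smaller than the allowance, so it is the allowance that counts; for a next step of this class computed alike, add the class's median to its barrier at B3LYP-D3(BJ)/def2-SVP and allow 2.6 kcal/mol either way for the barrier at ωB97M-V/def2-TZVP: of the steps counted, eight of ten or more bear that out. With nothing added this step's barrier at B3LYP-D3(BJ)/def2-SVP lies 0.3 kcal/mol from the one at ωB97M-V/def2-TZVP; the class's median brings it to 49.6 kcal/mol, which is 0.5 kcal/mol off: within the allowance; for this one step adding the median widens the miss. This step belongs to the 289 steps counted.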